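How far along its path does the saddle point of this step lie, and where does that place the step among the others of its class?

At the reactant end of the path, before any bond has started to change, stands the single molecule on the left of this reaction: `COC(=O)[C:1]1=[CH:6][C@H:4]2C[C@@H](SC)[C@@H:7]1[O:2][C:9]2=O>>COC(=O)[C:1]1=[CH:7][C@H](SC)C[CH:4]=[CH:6]1.O=[C:9]=[O:2]`. The step drawn here, read from left to right, is a retro-Diels-Alder loss of carbon dioxide from the bicyclic adduct of a 2-pyrone and an alkene.

Read the left side atom by atom. C4 and C7 are the two bridgeheads, and three bridges of two atoms each run between them. One bridge is C6 and C1, joined by a double bond, with C6 bonded to C4 and C1 bonded to C7. Another is a methylene carbon bonded to C4 and, next to it, a carbon that bears the methylthio group and is bonded to C7. The remaining bridge is the lactone link: O2 sits on C7, C9 sits on C4, O2 and C9 are bonded to each other, and C9 carries a carbonyl oxygen. Setting this link aside, the carbons form a ring of six atoms: C1, C6, C4, the methylene carbon, the sulfur-bearing carbon and C7.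

Now the groups on and beside the reacting atoms. C1 bears the methyl ester group, attached through its carbonyl carbon. C4, C6 and C7 each bear one hydrogen. The neighbour of C7 in the ring is the carbon with the methylthio group, and the neighbour of C4 is the methylene carbon. C9 bears no hydrogen: its partners are the carbonyl oxygen, O2 and C4.

Two bonds break in this step, C4-C9 and C7-O2. These are the two bonds that tie the lactone link to the carbocycle. C9 leaves with O2 and the carbonyl oxygen as carbon dioxide, `O=[C:9]=[O:2]`, and O2-C9 rises to a double bond in that molecule. In the ring, C4-C6 rises to a double bond, C1-C7 rises to a double bond, and C6-C1 drops to a single bond. The ring molecule that remains is `COC(=O)[C:1]1=[CH:7][C@H](SC)C[CH:4]=[CH:6]1`, with the ester group still on C1 and the methylthio group still on the carbon beside C7. One molecule enters the step and two leave it.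

Counted from the minimum at the reactant end of the path, the energies are electronic, at B3LYP-D3(BJ)/def2-SVP in the gas phase; how far a bond has come is measured by the share made of its change in Wiberg bond order from end to end of the path. The step has a barrier of 29.0 kcal/mol and a reaction energy of -11.6 kcal/mol. The saddle point in numbers: C4-C9 1.80 Å (bond order 0.58) and C7-O2 2.16 Å (bond order 0.27). On the mean the two breaking bonds have come 54% of their way at the saddle point; the 246 steps of its class computed alike show a median of 54%, eight of ten between 53% and 55%: this step lies at that median. These steps split at their median reaction energy, -9.5 kcal/mol: the more downhill half has its saddle points at a median of 54%, the other half at 54%: within a point of each other: in this class the two halves do not part; this step is of the more downhill half. Its class beside two others computed alike, in the order of their median reaction energies; each gives that median and the median of how far the bonds have come at the saddle points: 258 steps of the kind a 1,3-dipolar cycloaddition of a nitrone to an alkyne: -43.2 kcal/mol, 31%; this step's own class, 246 steps: -9.5 kcal/mol, 54%; 184 steps of the kind a [1,5]-sigmatropic shift of an acyl group around a cyclopentadiene ring: -2.7 kcal/mol, 49%. Of every 100 steps of this step's class 0 have the bond in C4-C9's place further along at the saddle point, 100 the one in C7-O2's place, and in 0 the two are level or no call can be made; in this step C7-O2 is the further along. Within one point of the median of this step's class: there lie eight of ten or more of its steps, and so much a next step of the class has to allow for.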